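How does an open chain carrying a diazo group close into a ring, and how high is the climb on the way?

Let us start at the reactant end of the path and read the structures, with the whole reaction in front of us: `C[Si](C)(C)C[C:2](/[CH:3]=[N:4]/C)=[N+:9]=[N-:1]>>C[Si](C)(C)C[c:2]1[cH:3][n:4](C)[n:1][n:9]1`.

The step drawn here, read from left to right, is a ring closure of an alpha-diazoimine to a 1,2,3-triazole.

Take the left side atom by atom. C2 carries the trimethylsilylmethyl group and belongs to the diazo unit: it is doubly bonded to N9, which has the positive formal charge, and N9 is doubly bonded to N1, which has the negative one. C2 is also bonded to C3. C3 carries one hydrogen and is doubly bonded to N4, and N4 bears a methyl group. Read in sequence, N1, N9, C2, C3 and N4 make a chain of five atoms, with N1 and N4 at its two ends.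

Now the right side. It has a five-membered ring and no formal charges. The ring runs through C2, C3, N4, N1 and N9 and closes with the one bond that forms, N4-N1. The methyl group stays on N4, the hydrogen stays on C3, and the trimethylsilylmethyl group stays on C2. As drawn, N4-C3 and C2-N9 drop to single bonds and C3-C2 rises to a double bond.

That leaves the questions that the structures cannot settle. In how many stages does the path run? Where on it does the transition state lie? How high is the barrier, and how do the two ends of the path compare in energy?

A word on the numbers: what follows is electronic energy at B3LYP-D3(BJ)/def2-SVP in the gas phase wherever nothing else is named, with each barrier counted from the minimum at the reactant end of the path. For the bonds, by bond order is meant the Wiberg bond order in the IAO basis.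

The shape of the path comes from the calculation: the path has a single stage. On the position of its summit, the transition state lies at 30% of the stretch of the path in which the bonds change, and judged by how far the bond changes have come, the transition state is early.

The bond to look at in that structure is the new one, between the two ends of the chain: at 30% of the stretch of the path in which the bonds change the electronic energy at B3LYP-D3(BJ)/def2-SVP in the gas phase is 7.9 kcal/mol above the minimum at the reactant end of the path, with N4-N1 at 2.28 Å (bond order 0.31). For the climb to this summit the calculation finds a barrier in electronic energy above the minimum at the reactant end of the path at B3LYP-D3(BJ)/def2-SVP in the gas phase that comes to 7.9 kcal/mol. Beside it stands a barrier in electronic energy above the minimum at the reactant end of the path at ωB97M-V/def2-TZVP//B3LYP-D3(BJ)/def2-SVP in the gas phase that comes to 9.5 kcal/mol.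

Beyond the summit, keep your eye on the same pair of nitrogens. Where along the stretch does the new bond reach the middle of its change? N4-N1 reaches half of its change at 61% of the stretch of the path in which the bonds change.

Stay with N4-N1 and move on along the path: at 99% of the stretch of the path in which the bonds change the electronic energy at B3LYP-D3(BJ)/def2-SVP in the gas phase is 18.1 kcal/mol below the minimum at the reactant end of the path, with N4-N1 at 1.42 Å (bond order 1.18).

The point at 99% of that stretch is not the path's end: its energy stands 7.8 kcal/mol above the minimum at the product end of the path. The calculation gives the step a reaction energy in electronic energy between the minima at the two ends of the path at B3LYP-D3(BJ)/def2-SVP in the gas phase that comes to -25.9 kcal/mol.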